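`COC(=O)C[N+:2](=[CH2:6])[O-:9].C[C:3]#[CH:1]>>COC(=O)C[N:2]1[CH2:6][C:3](C)=[CH:1][O:9]1`

`CC[N+:2](=[CH2:6])[O-:9].C[C:3]#[CH:1]>>CC[N:2]1[CH2:6][C:3](C)=[CH:1][O:9]1`

Read from left to right, both reactions drawn here are of one class: each is a 1,3-dipolar cycloaddition of a nitrone to an alkyne.

One change separates the two: the group on N2 is (methoxycarbonyl)methyl in the (methoxycarbonyl)methyl member and ethyl in the ethyl member. The rest of the drawing is shared. In each nitrone, C6 is an unsubstituted methylene end, double-bonded to N2, which carries the formal plus charge; N2 also holds O9, which carries the formal minus charge. The alkyne in both reactions is propyne: C1 is the terminal carbon with its hydrogen, and C3 is the internal carbon with the methyl group. Two bonds form, C6-C3 and O9-C1. The drawing marks no bond as breaking outright: C6-N2 drops to a single bond, and C3-C1 drops from a triple to a double bond. The changed group is attached to N2 through its own methylene carbon, which bears the ester group in the (methoxycarbonyl)methyl member and a methyl group in the ethyl member. N2 forms no new bond itself, but it stands next to C6 and O9, which do. Each product is a neutral ring of five atoms, running N2, C6, C3, C1, O9 and back to N2, with the methyl group on C3.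

A gap is called only where it is larger than 1.0 kcal/mol; either member's barrier starts from the separated molecules; no structure is optimised anew in the solvent model: the geometries are the gas-phase ones; the kind of energy and the level stay the same throughout: electronic energy, at B3LYP-D3(BJ)/def2-SVP.

The barriers in the gas phase are 7.6 kcal/mol for the (methoxycarbonyl)methyl member and 12.0 kcal/mol for the ethyl member; the (methoxycarbonyl)methyl member's is the lower by 4.4 kcal/mol.

In a conductor-like polarizable continuum model of toluene the calculation gives 10.1 kcal/mol for the (methoxycarbonyl)methyl member and 13.7 kcal/mol for the ethyl member: the two lie 3.6 kcal/mol apart, and the (methoxycarbonyl)methyl member has the lower barrier.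

The change from the gas phase to the conductor-like model of toluene moves the (methoxycarbonyl)methyl member's barrier by +2.5 kcal/mol and the ethyl member's by +1.7 kcal/mol; taken as the ethyl member's barrier less the (methoxycarbonyl)methyl member's, the gap is +4.4 kcal/mol in the gas phase and +3.6 kcal/mol in the conductor-like model of toluene, a move of 0.8 kcal/mol.

Among 266 counted pairs that 274 reactions of the class form, by size, the median move is 2.2 kcal/mol for a barrier and 0.2 kcal/mol for a gap, and eight gaps of ten move by 0.4 kcal/mol or less; 183 of the pairs have a gap that is called in the gas phase: in the conductor-like model of toluene the order is kept in 173 of these, turned round in none and too close to call in 10; this pair is among those counted.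

With a further pair of the class in view, the gap in the gas phase stands for the gap in the conductor-like model of toluene, give or take 0.4 kcal/mol in eight cases of ten; against a gap's 0.2 kcal/mol, a barrier's own median move is 2.2 kcal/mol: twice as much or more; these numbers leave aside how near the continuum model comes to the truth.

The gap of this pair moves by 0.8 kcal/mol, which lies beyond the 0.4 kcal/mol of eight in ten; and the order stands: the lower barrier is the (methoxycarbonyl)methyl member's in the gas phase and in the conductor-like model of toluene.

How often such an estimate holds was counted on some computed cases of the class; for further cases it may hold less often.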